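How high is the barrier for this step, `O(c1[c:9]c2c(c(O)c1CC=C(C)C)C(=O)Oc1c(c(OC)c(O)c(c1)CC=C(C)C)O2)C[CH:2]=[CH2:4]>>C(=C(C)C)Cc1c(O)c2C(=O)Oc3cc(CC=C(C)C)c(O)c(c3Oc2[c:9]2[C@@H:2](COc12)[CH2:4])OC`, and what does its transition state look like?

Start with what the drawing gives you. C9 is a ring carbon with an open valence, flanked by the carbon that carries the allyloxy group and by the carbon that carries the ring ether oxygen. In the allyloxy group, an oxygen and a methylene carbon link the ring to C2, the inner alkene carbon, and C4 is the terminal alkene carbon. The C2-C9 bond forms, and C4-C2 becomes single, which leaves an open valence on C4.

This is a five-membered ring closure by an aryl radical on an allyl group.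

Now, what would one expect from the structures? The forecaster reasoned that an aryl radical at C9 was among the most reactive carbon radicals. It reasoned that the new bond to C9 would be strong. A strongly exothermic step should have an early transition state and a forming bond that stays long. The forecaster expected the tether to compress that bond slightly. The forecaster argued that the tether and the turning of the allyl group would add to the barrier.

Let us look at the saddle point. The saddle point shows a C2-C9 length of 2.39 Å at the saddle and a C4-C2 distance of 1.34 Å at the transition state. The forecast of 2.30 Å for C2-C9 proved 0.09 Å too short. For comparison, the reactant shows C4-C2 measuring 1.32 Å at the start of the path, and the product shows C4-C2 at 1.48 Å at the product end of the path and a C2-C9 distance of 1.52 Å at the end of the path.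

Now for the height of the barrier. Energies are gas-phase electronic energy, counted from the reactant-side minimum. Both energies and geometries were taken from the neural network potential OrbMol v2. This step has a barrier that comes to 1.1 kcal/mol. The blind forecast of 5.0 kcal/mol for the barrier came out 3.9 kcal/mol too high. Last comes a reaction energy that comes to -36.0 kcal/mol from the first minimum to the last. The barrier is that of one starting conformer. The potential was trained to match ωB97M-V in def2-TZVPD.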